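The bonds to be made in `O=c1o[cH:7][cH:1][cH:9][cH:6]1.O=[N+]([O-])c1ccc([C:8]#[CH:5])cc1>>O=C1O[C@H:7]2[CH:1]=[CH:9][C@@H:6]1[C:8](c1ccc([N+](=O)[O-])cc1)=[CH:5]2` are C6-C8 and C7-C5, and no bond of the drawing is broken outright. The step drawn here, read from left to right, is a Diels-Alder reaction of a 2-pyrone with an alkyne. The left side holds two separate molecules. The pyrone `O=c1[cH:6][cH:9][cH:1][cH:7]o1` is a six-membered ring of five carbons and one oxygen, with a carbonyl group on a carbon next to that ring oxygen. The alkyne `[CH:5]#[C:8]c1ccc([N+](=O)[O-])cc1` has a terminal triple bond, C8-C5, and a benzene ring on C8 that carries a nitro group in the para position. The right side holds one molecule, the bicyclic lactone `O=C1O[C@H:7]2[CH:1]=[CH:9][C@@H:6]1[C:8](c1ccc([N+](=O)[O-])cc1)=[CH:5]2`. The new bonds join the two ends of the pyrone's carbon chain C7, C1, C9, C6 to the two ends of the alkyne. C6 carries the carbonyl carbon and a hydrogen, and it bonds to C8, the alkyne carbon with the para-nitrophenyl group. C7 carries the ring oxygen and a hydrogen, and it bonds to C5, the alkyne carbon with a hydrogen. Written with alternating bonds, the pyrone has double bonds at C1-C7 and C6-C9 and a single bond at C9-C1. C1-C7 drops to a single bond, C6-C9 drops to a single bond, and C9-C1 rises to a double bond. C8-C5 goes from a triple bond to a double bond. C7 and C6 become the bridgeheads of the product, each drawn with a defined configuration, and three bridges of two atoms each run between them.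

A reaction energy here is the product side's energy less the reactant side's, taken between the separate, relaxed molecules of the two sides; the geometries, the harmonic frequencies and the energies all come from one level, B3LYP-D3(BJ)/def2-SVP in the gas phase; the class is one in which two molecules become one; 298.15 K, every species an ideal gas at 1 atm. A correction of +17.6 kcal/mol leads from this step's reaction energy of -36.4 kcal/mol in electronic energy to -18.8 kcal/mol in free energy. The entropy term alone comes to +14.5 kcal/mol: the product is one molecule where two moved and turned freely, and that motion is now vibration; the remaining +3.1 kcal/mol of the correction comes from zero-point energy and thermal enthalpy. Taking every class together, over 22,021 computed steps in which two molecules become one, none larger than 28 non-hydrogen atoms, the median of the corrections is +18.1 kcal/mol and four in five fall between +16.1 kcal/mol and +19.7 kcal/mol; for a step whose class is not counted, that gives: electronic reaction energy plus 18.1 kcal/mol, margin 2.0 kcal/mol. That margin comes from the classes counted, most of them cycloadditions, and does not hold for every class: many steps that join two molecules add only about 15 kcal/mol. Among 389 counted steps of this class the median correction is +18.1 kcal/mol; +16.6 kcal/mol to +18.9 kcal/mol holds four in five; this step lies inside that range. The class's rule gives a further step's reaction energy in free energy as its electronic reaction energy plus 18.1 kcal/mol, give or take 1.5 kcal/mol, that range's farthest reach from its median; a margin here is on the correction alone, not on the reaction energy's own accuracy. For this step the count of molecules alone leads to -18.3 kcal/mol, the calculation to -18.8 kcal/mol: a gap of 0.5 kcal/mol, inside the count's margin of 2.0 kcal/mol. Worked with the class's median, -36.4 kcal/mol plus 18.1 kcal/mol comes to -18.3 kcal/mol, 0.5 kcal/mol from the computed -18.8 kcal/mol, inside the class's margin of 1.5 kcal/mol; on this step neither rule is the closer.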